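Look first at the groups next to the metal, and keep the whole step in view: `[CuH:4]<-1(<-[P](C)(C)C)(<-[CH2:2]=[CH:3]1COCn1c([nH]c(=O)c(CC)c1[C@@H](c1cc(cc(C)c1)C)F)=O)<-[P](C)(C)C>>[Cu:4](<-[P](C)(C)C)([CH2:2][CH2:3]COCn1c([C@H](F)c2cc(C)cc(c2)C)c(c([nH]c1=O)=O)CC)<-[P](C)(C)C`.

In the starting complex Cu4 carries two trimethylphosphine ligands. Beside them, copper holds a hydride, H4, and an alkene, gripped side-on through C2 and C3. C2 carries two hydrogens of its own, and C3 carries one hydrogen and a substituent. Follow that substituent in plain terms: an ether chain leads to a nitrogen of a ring with two nitrogens and two carbonyl groups. That ring also wears an ethyl group and a carbon bearing fluorine and a dimethylphenyl ring. All of this keeps its bonds in the drawing, and you can set it aside.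

What, then, is the event? What happens here is the shift of a hydride from copper to the inner carbon of a bound alkene. In the drawing C3-H4 forms while Cu4-H4 and Cu4-C3 break. In the end structure copper stays bonded to C2, now an alkyl carbon, and C3 holds the former H4, C2 and the substituent. Both phosphines remain on copper. The source of the energies and structures is a neural network potential, OrbMol v2; the potential was trained to reproduce ωB97M-V/def2-TZVPD, and geometries and energies carry a correction from a small network, which learned at that level from related steps but from none that leave copper on the end carbon.

Now the open questions. Which way does the hydride add? The direction of addition was fixed by the drawing and not chosen by the calculation, and the direction that puts Cu4 on C3 is not told here. Does it go for another group first? Whether the hydride would take another group of the molecule first was not examined. Which spin state applies? The complex was treated as a singlet at all three points.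

Turn to the shape, and begin with the travelling hydrogen. What happens on the copper side? Cu4-H4 is 1.58 Å before the step and 1.60 Å at the transition state. And on the carbon side? C3-H4 is 1.67 Å in the transition state. What of the alkene? C3-C2 passes from 1.36 Å before the step to 1.42 Å at the saddle point, and Cu4-C3 goes from 2.17 Å before the step to 2.11 Å in the transition structure. And after the step? Bond lengths at the end are not given, as too few were checked.

Now the energies. Counting starts at the first minimum, in gas-phase electronic energy. The step passes over a 6.2 kcal/mol barrier. The barrier comes from one initial conformer. The end lies 18.9 kcal/mol below the start, and from there you face a barrier that comes to 25.1 kcal/mol for the way back. Keep one thing in mind as you read these figures: electronic energies include no zero-point energy, while a hydrogen moves in this step.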